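I read the drawing. `CC[CH:7]=[C:5]=O.CC(C)(C)[CH:8]=[C:3]=O>>CC[C@H:7]1[C:5](=O)[C@H:8](C(C)(C)C)[C:3]1=O`. An ethyl group sits on C7, and C7 is doubly bonded to C5, which carries an oxygen. A tert-butyl group sits on C8, and C8 is doubly bonded to C3, which carries the other oxygen. C7 and C8 each keep one hydrogen. Now I mark the bonds. C7-C3 is a new bond, and C5-C8 is a new bond. C7-C5 drops to a single bond, and C8-C3 drops to a single bond. Both carbon-oxygen double bonds stay in the product. I count the product ring: C7, C5, C8, C3, four carbons, with the two carbonyl carbons opposite each other. The step drawn here, read from left to right, is a [2+2] cycloaddition of two ketenes to a cyclobutane-1,3-dione.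

Now I fix the structures. The saddle point and the minima on both sides were optimised at B3LYP-D3(BJ)/def2-SVP, and every other level here is a single point on those geometries. Two things are open. How high is the barrier, and what is the reaction energy? And what does each other level give for them? I settle the convention next. What follows is electronic energy at B3LYP-D3(BJ)/def2-SVP in the gas phase wherever nothing else is named, with each barrier counted from the separated molecules. For the climb, the calculation has a 14.0 kcal/mol barrier in electronic energy above the separated molecules at B3LYP-D3(BJ)/def2-SVP in the gas phase. For the step as a whole, I write down a reaction energy of -32.1 kcal/mol in electronic energy between the separate, relaxed molecules of the two sides at B3LYP-D3(BJ)/def2-SVP in the gas phase.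

I take the basis set next. On those same geometries, the climb comes out as a 17.0 kcal/mol barrier in electronic energy above the separated molecules at B3LYP-D3(BJ)/def2-TZVP//B3LYP-D3(BJ)/def2-SVP in the gas phase. The two sides of the reaction stand at a reaction energy of -23.9 kcal/mol in electronic energy between the separate, relaxed molecules of the two sides at B3LYP-D3(BJ)/def2-TZVP//B3LYP-D3(BJ)/def2-SVP in the gas phase. What is the shift in the barrier? Set against B3LYP-D3(BJ)/def2-SVP, B3LYP-D3(BJ)/def2-TZVP//B3LYP-D3(BJ)/def2-SVP raises the barrier, counted from the separated molecules, by 3.1 kcal/mol, both in electronic energy in the gas phase.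

Then I take another functional. Here the computed climb is a 13.1 kcal/mol barrier in electronic energy above the separated molecules at PBE0-D3(BJ)/def2-TZVP//B3LYP-D3(BJ)/def2-SVP in the gas phase. For the two sides, I note a reaction energy of -32.6 kcal/mol in electronic energy between the separate, relaxed molecules of the two sides at PBE0-D3(BJ)/def2-TZVP//B3LYP-D3(BJ)/def2-SVP in the gas phase. One shift is still open. Set against B3LYP-D3(BJ)/def2-SVP, PBE0-D3(BJ)/def2-TZVP//B3LYP-D3(BJ)/def2-SVP moves the barrier, counted from the separated molecules, by 0.9 kcal/mol, which counts as about the same, both in electronic energy in the gas phase.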